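`C[C:9](C)=[CH2:5].[H]/N=[CH:6]/[O:2]N`

At the saddle point the reacting atoms C9, C6, O2 and C5 form a ring of four atoms, and the step as drawn is `C[C:9](C)=[CH2:5].[H]/N=[CH:6]/[O:2]N>>[H]/N=[CH:6]/[C:9](C)(C)[CH2:5][O:2]N`. Reading the left side: C9 carries two methyl groups and is double-bonded to the methylene end C5. In the other molecule C6 is double-bonded to nitrogen and singly bonded to O2, and O2 carries a terminal nitrogen. On the right side C6 is bonded to C9, and O2 is bonded to C5. So C9-C6 forms, C5-O2 forms, C6-O2 breaks and C9-C5 drops to a single bond. The methyl groups stay on C9, the terminal nitrogen stays on O2, and C6 keeps its double bond to nitrogen.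

The saddle point and the minima on both sides were optimised at B3LYP-D3(BJ)/def2-SVP. Every other level here is a single point on those geometries. Open questions for later me: how high is the barrier at the geometry's own level? What does each single-point level give for this saddle point, and how far is each from the geometry's own level?

Barriers are counted from the separated molecules; unless something else is named they are given in electronic energy, in the gas phase, at B3LYP-D3(BJ)/def2-SVP. For this four-atom saddle point the calculation gives a barrier in electronic energy above the separated molecules at B3LYP-D3(BJ)/def2-SVP in the gas phase that comes to 57.5 kcal/mol.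

Now the single points, one level after the other. The first of them yields a barrier in electronic energy above the separated molecules at M06-2X/def2-TZVP//B3LYP-D3(BJ)/def2-SVP in the gas phase that comes to 64.9 kcal/mol. Set against B3LYP-D3(BJ)/def2-SVP, M06-2X/def2-TZVP//B3LYP-D3(BJ)/def2-SVP raises the barrier, counted from the separated molecules, by 7.4 kcal/mol, both in electronic energy in the gas phase. The second single point, on those same geometries, yields a barrier in electronic energy above the separated molecules at ωB97M-V/def2-TZVP//B3LYP-D3(BJ)/def2-SVP in the gas phase that comes to 63.2 kcal/mol. Set against B3LYP-D3(BJ)/def2-SVP, ωB97M-V/def2-TZVP//B3LYP-D3(BJ)/def2-SVP raises the barrier, counted from the separated molecules, by 5.7 kcal/mol, both in electronic energy in the gas phase.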